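Look at the two molecules before anything else. The diene is `Br/[CH:6]=[CH:3]/[CH:2]=[CH2:4]`: a chain of four carbons, C6, C3, C2 and C4, with a bromine atom on the terminal C6 and a plain methylene end at C4. Its partner is `O=C1OC(=O)[CH:8]=[CH:5]1`, a five-membered anhydride ring in which each of the two alkene carbons, C5 and C8, has a carbonyl group as its neighbour.

Which bonds have to change? C4-C5 forms and C6-C8 forms, and the result is a cyclohexene fused to the anhydride ring. Inside the new ring C2-C3 rises to a double bond. C4-C2 drops to a single bond, C3-C6 drops to a single bond, and C5-C8 drops to a single bond. At the transition state the reacting atoms form a ring of six atoms.

Where is the fork, then? The list of bonds is identical for both paths, so you tell them apart by name and by product. The exo path gives `O=C1OC(=O)[C@@H:5]2[CH2:4][CH:2]=[CH:3][C@@H:6](Br)[C@H:8]12`, the endo path gives `O=C1OC(=O)[C@@H:5]2[CH2:4][CH:2]=[CH:3][C@H:6](Br)[C@H:8]12`, and the two products differ only in the configuration at C6, the carbon that bears the bromine.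

What would you say with nothing but these drawings? The forecaster reasoned that the two carbonyl groups next to C5 and C8 could interact with the inner diene carbons C3 and C2 in the endo arrangement. It reasoned that attraction between the anhydride ring and the diene backbone would add to this. The forecaster thought that the bromine on C6 would stay out of contact with the anhydride in either arrangement, and it thought that the bromine would not discriminate between the two approaches. The forecaster expected that the endo path would have the lower barrier, by a small but real gap.

Before any energy, the convention: the level is ωB97M-V/def2-TZVP//B3LYP-D3(BJ)/def2-SVP in the gas phase and the energies are given in electronic energy, unless something else is named; a barrier is counted from the separated molecules. The blind forecast that the endo path would have the lower barrier holds: the barrier in electronic energy above the separated molecules at ωB97M-V/def2-TZVP//B3LYP-D3(BJ)/def2-SVP in the gas phase on the exo path, 16.4 kcal/mol, is higher than that on the endo path, 14.1 kcal/mol. As for the gap between the two barriers, the blind forecast of 1.5 kcal/mol for the gap by which the endo path would lie below the other, both barriers taken in electronic energy above the separated molecules at ωB97M-V/def2-TZVP//B3LYP-D3(BJ)/def2-SVP in the gas phase, came out 0.8 kcal/mol too small, which counts as a hit.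

Now follow each path to its saddle point. How long are the two new bonds there? In the exo geometry, C6-C8 at the exo transition state, 2.34 Å, is longer than C4-C5, 2.17 Å. In the endo geometry, C6-C8 at the endo transition state, 2.33 Å, is longer than C4-C5, 2.15 Å. One note before we speak of how far the bonds have come: the bond orders are of Wiberg's kind, in the IAO basis, at B3LYP-D3(BJ)/def2-SVP. Setting the two saddle points side by side, the two paths are about the same in the C4-C5 distance, the C6-C8 distance, the share of its change in bond order that C4-C5 has made and the share of its change in bond order that C6-C8 has made, all at the transition state. On their position along the path, the transition state is early in both paths.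

What about the product side? For the two cyclohexenes, the reaction energy in electronic energy between the separate, relaxed molecules of the two sides at ωB97M-V/def2-TZVP//B3LYP-D3(BJ)/def2-SVP in the gas phase on the endo path, -46.2 kcal/mol, is higher than that on the exo path, -48.2 kcal/mol.

Does the geometry's own level tell you something about the barriers as well? There, the barrier in electronic energy above the separated molecules at B3LYP-D3(BJ)/def2-SVP in the gas phase on the endo path, 6.9 kcal/mol, is lower than that on the exo path, 9.3 kcal/mol.

That leaves the verdict from the common zero. In the calculation, the barrier in electronic energy above the separated molecules at ωB97M-V/def2-TZVP//B3LYP-D3(BJ)/def2-SVP in the gas phase of the endo path lies 2.3 kcal/mol below that of the exo path. The endo path is favoured over the exo path, of the paths computed.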